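Student: What changes between the two sides of this step, and where do I begin?

Tutor: Begin with the groups on the reacting atoms in `CCCC[S:9][O:4][CH2:1][C:2]#[CH:3]>>CCCC[S@@:9]([CH:3]=[C:2]=[CH2:1])=[O:4]`. A butyl chain sits on S9, the methylene carbon C1 lies between O4 and the alkyne, and C3 is the end of the alkyne, with one hydrogen on it. As drawn, from left to right, this step is a [2,3]-sigmatropic rearrangement of a propargylic sulfenate to an allenyl sulfoxide. In the reactant, S9 is singly bonded to O4, O4 is bonded to C1, and C2 and C3 are joined by the triple bond. In the product, S9 bears O4 and C3, while C3, C2 and C1 make up the allene, with C1 as its methylene end. S9 is drawn with a defined configuration on the product side. There, C3-S9 is the new bond and C1-O4 is gone. C2-C1 rises to a double bond, O4-S9 rises to a double bond, and C3-C2 is drawn double where the reactant has it triple.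

A reaction energy is the difference between the reactant and the product, each at its lowest located minimum; the geometries come from B3LYP-D3(BJ)/def2-SVP and stay the same at both levels; the energies are electronic, in the gas phase. From B3LYP-D3(BJ)/def2-SVP to ωB97M-V/def2-TZVP this step's reaction energy goes from 4.3 kcal/mol to -4.3 kcal/mol, a shift of -8.6 kcal/mol; the two levels give the reaction energy opposite signs. In this class, with 89 steps counted, the same change of level shifts the reaction energy by -7.8 kcal/mol in the median, by -9.2 kcal/mol to -6.7 kcal/mol in eight of ten; this step is among those counted and lies inside that span. Given a further step of the class, the estimate of the reaction energy at ωB97M-V/def2-TZVP is the value at B3LYP-D3(BJ)/def2-SVP less 7.8 kcal/mol, with a margin of 1.4 kcal/mol (how far that span reaches from its median); the margin tells how well the one level can stand in for the other in this class, not how accurate either is. Worked on this step, 4.3 kcal/mol less 7.8 kcal/mol makes -3.5 kcal/mol; the calculation at ωB97M-V/def2-TZVP has -4.3 kcal/mol; the two values lie 0.8 kcal/mol apart, inside the margin.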